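`C=C(C)[C:7](O)=[O:6].N[CH:3]([OH:2])[CH3:9]`

Start with a ring of six atoms: C3, C9, C7, O6, H2 and O2, in that sequence around the ring. That ring is the shape of the transition state here, and all six bonds that change lie on it. Keep it in front of you as we go.

The reaction as drawn is `C=C(C)[C:7](O)=[O:6].N[CH:3]([OH:2])[CH3:9]>>N[CH:3]=[O:2].C=C(C)[C:7](O)([OH:6])[CH3:9]`. What do you see on the left? One molecule, `C=C(C)[C:7](=[O:6])O`, has an acid group with the carbon C7, and O6 is the doubly bonded oxygen on that carbon. The other, `[CH3:9][CH:3](N)[OH:2]`, has a carbon, C3, that carries an amino group, the hydroxyl oxygen O2 with its hydrogen H2, and the methyl carbon C9. And on the right? `N[CH:3]=[O:2]` keeps C3, O2 and the amino group, and in `C=C(C)[C:7]([CH3:9])(O)[OH:6]` the carbon C7 carries C9 and two hydroxyl groups, one of them made from O6 and H2.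

Read the two sides against each other and the bookkeeping is plain. The methyl carbon C9 moves from C3 to C7, and the hydrogen H2 moves from O2 to O6. So C3-C9 breaks and O2-H2 breaks, while C9-C7 forms and H2-O6 forms. Two bonds form and two break. C3-O2 rises to a double bond, and C7-O6 drops to a single bond.

Three questions stay open, and the drawings cannot answer them. Where along the path does the transition state lie? How high does it stand? Do the bonds change together or one after the other?

You need two conventions to follow the numbers. By bond order is meant the Wiberg bond order in the IAO basis, by charge the IAO charge. Unless something else is named, an energy here is an electronic energy at B3LYP-D3(BJ)/def2-SVP in the gas phase, and a barrier is counted from the complex of the two partners.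

Now walk along the path from the reactant end, and keep your eye on four bonds: the two around C9 and the two around H2. Take a stop on the way to the top, and read each distance beside its bond order: at 25% of the stretch of the path in which the bonds change the electronic energy at B3LYP-D3(BJ)/def2-SVP in the gas phase is 47.0 kcal/mol above the complex of the two partners, with C9-C7 at 2.65 Å (bond order 0.03), H2-O6 at 1.49 Å (0.16), C3-C9 at 2.01 Å (0.78), O2-H2 at 0.99 Å (0.70).

Where does the transition state lie? The transition state lies at 52% of the stretch of the path in which the bonds change. Go there and read the same four bonds again: at 52% of the stretch of the path in which the bonds change the electronic energy at B3LYP-D3(BJ)/def2-SVP in the gas phase is 65.8 kcal/mol above the complex of the two partners, with C9-C7 at 2.42 Å (bond order 0.29), H2-O6 at 1.21 Å (0.40), C3-C9 at 2.36 Å (0.32), O2-H2 at 1.16 Å (0.45).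

The point at 52% of that stretch is not the path's end: its energy stands 65.9 kcal/mol above the minimum at the product end of the path. The calculation gives a -0.1 kcal/mol reaction energy in electronic energy between the minima at the two ends of the path at B3LYP-D3(BJ)/def2-SVP in the gas phase.

How high is the barrier? The path itself has a barrier of 65.8 kcal/mol in electronic energy above the complex of the two partners at B3LYP-D3(BJ)/def2-SVP in the gas phase. Right beside it stands a barrier of 73.3 kcal/mol in electronic energy above the complex of the two partners at ωB97M-V/def2-TZVP//B3LYP-D3(BJ)/def2-SVP in the gas phase.

Do the bonds change together or one after the other? For the two bonds that break, C3-C9 is half changed at 45% of the stretch of the path in which the bonds change, and O2-H2 is half changed at 52% of that stretch. For the two bonds that form, H2-O6 is half changed at 53% of that stretch, and C9-C7 is half changed at 63% of that stretch. Now compare them at the saddle point: at the transition state, C3-C9 is further along than C9-C7, and at the transition state, H2-O6 is less advanced than C3-C9. The hydrogen has its own pair to compare: at the transition state, O2-H2 and H2-O6 are about equally far along.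

How far have the changes come at the saddle point, taken over the ring? Judged by how far the bond changes have come, the transition state is central. And how many stages do you count along the way? The path has a single stage.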